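You asked which bonds change in this step, where an aryl iodide meets a copper bipyridine complex: `O=C(N1CCN(c2cc[c:2]([I:4])cc2)CC1)N1CCS(=O)(=O)CC1.[Cu:1]<-1([N:3]2CCCC2=O)<-[n]2ccccc2-c2[n]1cccc2>>[Cu:1]<-1([N:3]2CCCC2=O)([c:2]2ccc(cc2)N2CCN(CC2)C(=O)N2CCS(=O)(=O)CC2)(<-[n]2ccccc2-c2[n]1cccc2)[I:4]`. As drawn, Cu1-C2 and Cu1-I4 form, and C2-I4 breaks. These labels are the atoms to follow through the whole step, with Cu1 at the centre of the change.

Both geometries and energies were produced by the neural network potential OrbMol v2. Now read what sits on the metal. At the start Cu1 bears bipyridine and a deprotonated pyrrolidinone. The bipyridine is a pair of pyridine rings joined carbon to carbon, and each ring nitrogen lends electrons to Cu1. N3 is the ring nitrogen of the pyrrolidinone, and it is bonded to the carbonyl carbon of that lactam. In kind, the step is an oxidative addition of an aryl halide to a neutral copper complex. The aryl partner has I4 on C2 of a benzene ring. The para carbon of that ring carries a piperazine nitrogen. The other piperazine nitrogen belongs to a urea, whose carbonyl links it to the nitrogen of a thiomorpholine ring with a sulfone at its sulfur. In the end drawing, Cu1 carries the bipyridine, N3, C2 and I4 together.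

The drawing leaves some matters open, and each has an answer. How do the drawn molecules sit at the start? At the start the two drawn molecules lie together as one complex. Is the iodide already attached to the metal? The aryl halide is not yet bound to Cu1 at the start, and its approach is part of the climb. What spin does the complex carry? The complex was taken as a singlet throughout.

Now take the shape at the three points, beginning with the bond that breaks. C2-I4 is 2.09 Å in the starting form, 2.41 Å at the top of the barrier and 3.02 Å in the final form. Turn next to the bonds that form. Cu1-C2 is 2.06 Å at the top of the barrier and 1.90 Å in the final form. Cu1-I4 is 2.53 Å at the top of the barrier and 2.48 Å in the final form. The angles at the metal complete the picture. The angle C2-Cu1-I4 moves from 62° at the top of the barrier to 86° in the final form. At the top of the barrier the angle N3-Cu1-C2 is 94°, in the final form 86°. The pyrrolidinone nitrogen takes part as well. Cu1-N3 is 1.98 Å at the top of the barrier and 1.91 Å in the final form.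

Last come the energies. OrbMol v2 approximates ωB97M-V/def2-TZVPD, and a small network trained at this level on similar steps corrected its electronic energies. Do those energies include zero-point motion? The electronic energies hold no zero-point energy. Values are gas-phase electronic energy, counted from the starting form. The path begins with a climb of 17.3 kcal/mol to the saddle point. One conformer and arrangement of the partners was followed, and a lower one is not ruled out. The end lies 12.9 kcal/mol above the start. The final form then faces a return barrier of 4.4 kcal/mol. One nitrogen of the chelating ligand is held only loosely by copper once this step has ended.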